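I begin at the reactant end of the path, with the bicycle closed. The step as drawn is `CC(=O)N(C)[C@H]1C[C@H:5]2[N:4]=[N:8][C@:9]1(C)[N:2]=[N:6]2>>CC(=O)N(C)[C@H]1C[CH:5]=[N:4][N:8]=[C:9]1C.[N:6]#[N:2]`. As drawn, from left to right, this step is a retro-Diels-Alder loss of dinitrogen from the bicyclic adduct of an azine and an alkene.

I read the reactant first. C5 and C9 are the two bridgeheads, and three bridges join them. N4 and N8 form one bridge, joined to each other by a double bond. N2 and N6 form another, also joined by a double bond. The remaining bridge holds two carbons: a methylene next to C5, and next to C9 a ring carbon that carries the amide group. C9 also bears a methyl group, and C5 bears a hydrogen.

Now I commit to the bonds. Two bonds must break: C9-N2 and N6-C5. C9 holds one of them and C5 the other. N2 and N6 stand at their far ends, and they stay bonded to each other. That sets N2 and N6 free as `N#N`. N4 and N8 stay bonded to each other too, and they stay in the ring. The carbon bridge stays as drawn, and the amide group rides along on it. The methyl group stays on C9. The ring left over has six atoms, and it is `CC(=O)N(C)[C@H]1CC=NN=C1C`.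

Reading both sides, I note the drawn changes in the other bonds. C5-N4 rises to a double bond. C9-N8 rises to a double bond. N4-N8 drops to a single bond. N2-N6 rises to a triple bond. I take the bonds that break as the ones to follow along the path.

I need two conventions before I follow it. By bond order is meant the Wiberg bond order in the IAO basis. Energies are given in electronic energy at B3LYP-D3(BJ)/def2-SVP in the gas phase, unless something else is named, and a barrier is counted from the minimum at the reactant end of the path.

Now I follow the path. I watch C9-N2 and N6-C5: once 4% of the stretch of the path in which the bonds change lies behind, the electronic energy at B3LYP-D3(BJ)/def2-SVP in the gas phase has come to 2.2 kcal/mol above the minimum at the reactant end of the path; C9-N2 measures 1.57 Å (bond order 0.86), N6-C5 measures 1.55 Å (0.89).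

Where does the transition state lie? 29% of the stretch of the path in which the bonds change lies before the transition state.

How high does the path reach there? The calculation gives a barrier of 9.2 kcal/mol in electronic energy above the minimum at the reactant end of the path at B3LYP-D3(BJ)/def2-SVP in the gas phase. Beside it stands a barrier of 11.8 kcal/mol in electronic energy above the minimum at the reactant end of the path at ωB97M-V/def2-TZVP//B3LYP-D3(BJ)/def2-SVP in the gas phase.

How far have the bond changes come at that point? Judged by how far the bond changes have come at the transition state, 42% on average (under 40% early, over 60% late), the transition state is central; the per cent of the stretch says where it lies on the way, which is another measure.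

Do C9-N2 and N6-C5 change together, or one after the other? Along the path C9-N2 and N6-C5 change together. I commit to that and check each bond by itself. C9-N2 reaches half of its change at 34% of the stretch of the path in which the bonds change. N6-C5 reaches half of its change at 35% of that stretch. The path runs in one stage.

I return to C9-N2 and N6-C5: once 74% of the stretch of the path in which the bonds change lies behind, the electronic energy at B3LYP-D3(BJ)/def2-SVP in the gas phase has come to 10.7 kcal/mol below the minimum at the reactant end of the path; C9-N2 measures 2.23 Å (bond order 0.11), N6-C5 measures 2.27 Å (0.11).

The point at 74% of that stretch is not the path's end: its energy stands 24.6 kcal/mol above the minimum at the product end of the path. The whole step has a reaction energy of -35.3 kcal/mol in electronic energy between the minima at the two ends of the path at B3LYP-D3(BJ)/def2-SVP in the gas phase.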